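`COC(=O)c1ccc([C:1]2=[CH:7][CH2:4][CH:9]=[CH:10][CH2:11]2)cc1>>COC(=O)c1ccc(-[c:1]2[cH:7][cH:4][cH:9][cH:10][cH:11]2)cc1.[H][H]`

`F[C:1]1=[CH:7][CH2:4][CH:9]=[CH:10][CH2:11]1>>F[c:1]1[cH:7][cH:4][cH:9][cH:10][cH:11]1.[H][H]`

As drawn, from left to right, either reaction is a loss of dihydrogen from a cyclohexa-1,4-diene to an arene.

Same in the 4-(methoxycarbonyl)phenyl member and the fluoro member: a six-membered carbon ring, atoms in the order C1, C7, C4, C9, C10, C11, with double bonds drawn at C7-C1 and C10-C9. C4 and C11 are the two methylene carbons, opposite each other in the ring. Each one gives up a hydrogen: H4-C4 breaks, C11-H11 breaks, and H4-H11 forms. Two bonds break, one forms, and the two departing hydrogens leave as dihydrogen. C4 and C11 each keep their other hydrogen. Inside the ring, C4-C7, C4-C9, C1-C11 and C11-C10 gain double-bond character, while C7-C1 and C10-C9 lose some of theirs.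

The one thing swapped is the group on C1. In the fluoro member, C1 carries a fluorine atom. In the 4-(methoxycarbonyl)phenyl member, C1 carries a benzene ring with a methyl ester at the para position of that ring. C1 has no hydrogen to give up, and its bond to the group stays intact throughout. It is bonded directly to C11, so the group sits next to an atom that loses a bond. C4 is one atom further off, reached through C7.

Products: the arene `COC(=O)c1ccc(-c2ccccc2)cc1` from the 4-(methoxycarbonyl)phenyl member, the arene `Fc1ccccc1` from the fluoro member, and dihydrogen from each.

A gap is called only where it is larger than 1.0 kcal/mol; the zero of both barriers is the reactant at its lowest located minimum; both kinds of energy rest on the geometries computed at B3LYP-D3(BJ)/def2-SVP, and the harmonic frequencies are computed there too; the numbers compared are barriers at B3LYP-D3(BJ)/def2-SVP in the gas phase; a free energy here means 298.15 K and an ideal gas at 1 atm for every molecule.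

For the 4-(methoxycarbonyl)phenyl member the barrier in electronic energy is 46.2 kcal/mol, for the fluoro member it is 50.2 kcal/mol: the 4-(methoxycarbonyl)phenyl member has the lower one, by 4.0 kcal/mol.

The 4-(methoxycarbonyl)phenyl member's barrier stands at 42.2 kcal/mol and the fluoro member's at 46.1 kcal/mol in free energy; between the two lies a gap of 3.9 kcal/mol, the 4-(methoxycarbonyl)phenyl member being the lower.

From electronic energy to free energy the 4-(methoxycarbonyl)phenyl member's barrier moves by -4.0 kcal/mol and the fluoro member's by -4.1 kcal/mol; the gap between the two, counted as the fluoro member's barrier less the 4-(methoxycarbonyl)phenyl member's, changes from +4.0 kcal/mol to +3.9 kcal/mol, by 0.1 kcal/mol.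

Taking the counted pairs of the class together, 107 pairs of 71 reactions, barriers move by 4.0 kcal/mol in the median, gaps by 0.2 kcal/mol, each taken without its sign; in eight of ten pairs the gap moves by 0.7 kcal/mol at most; among the 45 pairs with a called gap in electronic energy the order is the same in free energy for 43, the other way round for none and too close to call for 2; this pair is one of those counted.

As for a further pair of this class, the gap in electronic energy carries over to free energy as it is, within 0.7 kcal/mol in eight cases of ten; the barriers themselves move at least twice as far: 4.0 kcal/mol in the median against 0.2 kcal/mol; how true the harmonic treatment is lies outside these numbers.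

For this pair the gap's move is 0.1 kcal/mol: within the 0.7 kcal/mol of eight in ten; the pair's order holds: the 4-(methoxycarbonyl)phenyl member has the lower barrier in electronic energy and in free energy.

How often such an estimate holds was counted on some computed cases of the class; for further cases it may hold less often.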